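`c1ccc([S@:8]([CH2:3][CH:1]=[CH2:9])=[O:4])nc1`

Our board starts with a ring of five reacting atoms: S8, O4, C9, C1 and C3. Two of these atoms, S8 and O4, are already bonded on the left, and C3, C1 and C9 are joined along a chain. To see how those atoms are joined in the whole molecule, we write out the step as drawn: `c1ccc([S@:8]([CH2:3][CH:1]=[CH2:9])=[O:4])nc1>>c1ccc([S:8][O:4][CH2:9][CH:1]=[CH2:3])nc1`.

The step drawn here, read from left to right, is a [2,3]-sigmatropic rearrangement of an allylic sulfoxide or selenoxide (the Mislow-Evans type).

Let us read the two sides against each other. On the left, S8 carries O4, the pyridine ring and the three-carbon chain through C3, and the double bond of that chain lies between C1 and C9. On the right, S8 keeps the pyridine ring and O4, the chain hangs on O4 through C9, and the double bond lies between C1 and C3. The nitrogen of the pyridine ring stands next to the carbon bonded to S8 on both sides. So C9-O4 forms and C3-S8 breaks. As drawn, C1-C3 rises to a double bond, C9-C1 drops to a single bond, and S8-O4 drops to a single bond.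

Our conventions go up in the corner of the board: the level is B3LYP-D3(BJ)/def2-SVP in the gas phase and the energies are given in electronic energy, unless something else is named; a barrier is counted from the minimum at the reactant end of the path. As for the bonds, charges are IAO charges and bond orders are Wiberg bond orders in the IAO basis.

We put our finger on C9-O4 and C3-S8, the two bonds that the drawing makes and breaks. At 49% of the stretch of the path in which the bonds change the electronic energy at B3LYP-D3(BJ)/def2-SVP in the gas phase is 11.9 kcal/mol above the minimum at the reactant end of the path, with C9-O4 at 2.15 Å (bond order 0.31), C3-S8 at 2.45 Å (0.36).

Where does the transition state lie? The transition state lies at 52% of the stretch of the path in which the bonds change. How far have the bond changes come there? Judged by how far the bond changes have come at the transition state, 47% on average (under 40% early, over 60% late), the transition state is central; the per cent of the stretch says where it lies on the way, which is another measure.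

How high is the summit? The calculation gives a 12.0 kcal/mol barrier in electronic energy above the minimum at the reactant end of the path at B3LYP-D3(BJ)/def2-SVP in the gas phase. Beside it stands a 24.1 kcal/mol barrier in electronic energy above the minimum at the reactant end of the path at ωB97M-V/def2-TZVP//B3LYP-D3(BJ)/def2-SVP in the gas phase. The path has a single stage.

Do C9-O4 and C3-S8 change together, or one after the other? Along the path C9-O4 lags behind C3-S8. When does each bond reach half of its change? C3-S8 reaches half of its change at 44% of the stretch of the path in which the bonds change, and C9-O4 reaches half of its change at 64% of that stretch. And at the transition state itself, which of C9-O4 and C3-S8 has come further? C3-S8 is further along than C9-O4 at the transition state.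

Now we cross to the other side of the summit and look at C9-O4 and C3-S8 again. At 99% of the stretch of the path in which the bonds change the electronic energy at B3LYP-D3(BJ)/def2-SVP in the gas phase is 1.3 kcal/mol below the minimum at the reactant end of the path, with C9-O4 at 1.49 Å (bond order 0.87), C3-S8 at 2.84 Å (0.04). At 99% of that stretch the path is not yet at its end: the energy there lies 8.4 kcal/mol above the minimum at the product end of the path. We close with a reaction energy of -9.7 kcal/mol in electronic energy between the minima at the two ends of the path at B3LYP-D3(BJ)/def2-SVP in the gas phase. A basis as small as def2-SVP describes oxidised sulfur poorly. B3LYP-D3(BJ)/def2-SVP puts this step's reaction energy too low: on the same geometries ωB97M-V/def2-TZVP gives +0.1 kcal/mol. By experiment, the equilibrium between an allylic sulfoxide and its sulfenate usually lies on the side of the sulfoxide.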